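`COC[C:2]1=[CH:7][C@H:4]2[CH2:9][CH2:5][C@@H:6]1[C:8](C#N)=[C:3]2C#N`

Start with what the drawing hands you. C2 carries the methoxymethyl group, C3 and C8 each carry a cyano group, and C7 carries only hydrogen. C6 is bonded to C2 and C8, while C4 is bonded to C3 and C7. C5 and C9 are methylene carbons, bonded to each other, and they bridge C4 and C6. Here is the whole step as drawn: `COC[C:2]1=[CH:7][C@H:4]2[CH2:9][CH2:5][C@@H:6]1[C:8](C#N)=[C:3]2C#N>>COC[c:2]1[cH:7][cH:4][c:3](C#N)[c:8](C#N)[cH:6]1.[CH2:9]=[CH2:5]`. The step drawn here, read from left to right, is a retro-Diels-Alder loss of an alkene from a bicyclooctadiene to an arene. Two bonds break, C4-C9 and C6-C5. C5-C9 rises to a double bond in the departing `C=C`, and the other six ring carbons end up in `COCc1ccc(C#N)c(C#N)c1`.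

What would you expect from these structures alone? The forecaster reasoned that breaking two carbon-carbon single bonds in one pericyclic event should be the main cost. It argued that the developing six-membered ring should lower the transition state. The cyano groups on C3 and C8 were expected to weaken the bonds at C4 and C6 as well. Now the sequence, as you might have pictured it. The forecaster reasoned, mistakenly, that a partial charge or radical at C6 would be better delocalized because C2 and C8 both carry substituents; such a charge or radical in fact spreads onto C7 and C3, not onto C2 and C8. On that mistaken premise, C6-C5 should change before C4-C9. The forecaster still expected a single transition state with no intermediate, and so a path of one stage. It judged that both bonds would have to stretch considerably before the new ring and the new double bond were established. The transition state should then be central.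

Now walk along the path. Barriers are counted from the minimum at the reactant end of the path; unless something else is named they are given in electronic energy, in the gas phase, at B3LYP-D3(BJ)/def2-SVP. Bond orders are Wiberg bond orders in the IAO basis. Keep your eye on C4-C9 and C6-C5. At 3% of the stretch of the path in which the bonds change the electronic energy at B3LYP-D3(BJ)/def2-SVP in the gas phase is 7.6 kcal/mol above the minimum at the reactant end of the path, with C4-C9 at 1.71 Å (bond order 0.89), C6-C5 at 1.68 Å (0.89).

Where does the transition state lie? The transition state lies at 46% of the stretch of the path in which the bonds change. How high is the climb? The calculation finds a barrier in electronic energy above the minimum at the reactant end of the path at ωB97M-V/def2-TZVP//B3LYP-D3(BJ)/def2-SVP in the gas phase that comes to 37.2 kcal/mol. The path itself carries a barrier in electronic energy above the minimum at the reactant end of the path at B3LYP-D3(BJ)/def2-SVP in the gas phase that comes to 31.4 kcal/mol. The blind forecast of 33.0 kcal/mol for the barrier in electronic energy above the minimum at the reactant end of the path at B3LYP-D3(BJ)/def2-SVP in the gas phase lies 1.6 kcal/mol over the calculated value and counts as a hit.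

And the position of this saddle point? The blind forecast that the transition state would be central holds: the two breaking bonds have made 53% of their change in bond order at the transition state, on average: by that measure (under 40% early, over 60% late) it is central; where it lies on the way, in per cent of the stretch, is another measure. Do the two bonds change together or one after the other? The blind forecast that C6-C5 would change before C4-C9 along the path does not hold: along the path C4-C9 and C6-C5 change together. As for the profile as a whole, the forecast that the path would run in one stage holds: the path has a single stage.

Past the saddle point, check C4-C9 and C6-C5 once more. At 73% of the stretch of the path in which the bonds change the electronic energy at B3LYP-D3(BJ)/def2-SVP in the gas phase is 23.8 kcal/mol above the minimum at the reactant end of the path, with C4-C9 at 2.40 Å (bond order 0.15), C6-C5 at 2.37 Å (0.16). The point at 73% of that stretch is not the path's end: its energy stands 23.0 kcal/mol above the minimum at the product end of the path. Finally there is a reaction energy in electronic energy between the minima at the two ends of the path at B3LYP-D3(BJ)/def2-SVP in the gas phase that comes to 0.8 kcal/mol.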